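I start with what the forecaster could see. It had the two drawn structures, the list of bonds that change, and the question. It had no energy, no length, no bond order. I put myself in the same seat and read the drawing.

The reactant is `O=[C:5](O)[C:7](=[C:1](O)O)[NH2:2]`. C7 carries the amino nitrogen N2 and the carboxyl carbon C5. C7 is double-bonded to C1, and C1 carries two hydroxyl groups. The product is `O=[C:5](O)[C:1](O)(O)[C-:7]=[NH2+:2]`. Now C5 sits on C1, next to the two hydroxyl groups. C7 is drawn with a negative formal charge, N2 with a positive one.

I list the bonds. C1-C5 forms. C5-C7 breaks. So the carboxyl group moves from one carbon to its neighbour. The three reacting atoms, C1, C5 and C7, make a ring of three at the saddle point. That much I can commit to from the drawing.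

Now the forecaster's line of thought. The forecaster pictured C5 bridging C1 and C7, partly bonded to both. The forecaster reasoned that the product gives up a conjugated alkene for a carbene held up only by its amino neighbour. It reasoned that such a trade should cost a great deal of energy. From that cost it expected a transition state close to the product in character, a late one. It expected the two distances to C5 to lie close to each other, with the breaking bond expected to be the longer one. For the barrier, the forecaster argued that it should exceed the energy cost of the step. It thought that the bridged geometry would add only a small extra amount, since the reverse step should be easy.

That is the forecast. I move on to the calculation and take geometry before energy.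

The saddle point is a true one, with a single imaginary frequency of 527i cm-1. At the reactant end the calculation gives C5-C7 measuring 1.45 Å at the reactant end of the path. At the other end it gives C1-C5 measuring 1.55 Å at the product end of the path. Between them stands the bridged structure, and the calculation gives C1-C5 at 1.85 Å and C5-C7 at 1.90 Å at the transition state.

How far have the bonds changed there? I need a convention: by bond order is meant the Wiberg bond order in the IAO basis, by charge the IAO charge, at B3LYP-D3(BJ)/def2-SVP. The calculation then gives C1-C5 with a bond order of 0.47 at the transition state and C5-C7 with a bond order of 0.44. The two flanking bonds come next, C7-N2 with a bond order of 1.40 and C1-C7 with a bond order of 1.18. As a measure of progress, the two forming and breaking bonds have made 57% of their change in bond order on average. On the course of the path, along the path the bonds change in one stage.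

What does C7 carry on the way? The calculation gives a charge of -0.09 e on C7 at the reactant end of the path and a charge of -0.19 e on C7 at the transition state.

Now the energies. Again a convention: barriers are counted from the minimum at the reactant end of the path; unless something else is named they are given in electronic energy, in the gas phase, at ωB97M-V/def2-TZVP//B3LYP-D3(BJ)/def2-SVP. For the step as a whole the calculation gives a reaction energy of 38.3 kcal/mol in electronic energy between the minima at the two ends of the path at ωB97M-V/def2-TZVP//B3LYP-D3(BJ)/def2-SVP in the gas phase. For the climb, the same saddle point gives a barrier in electronic energy above the minimum at the reactant end of the path in the gas phase of 66.7 kcal/mol at B3LYP-D3(BJ)/def2-SVP, 64.3 kcal/mol at M06-2X/def2-TZVP and 63.5 kcal/mol at ωB97M-V/def2-TZVP. At the last of these levels, the barrier lies further above the reaction energy than the forecaster expected, so the reverse step is harder than guessed.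

I go through the guesses one by one. On the forming bond: the blind forecast of 1.95 Å for C1-C5 at the transition state came out 0.10 Å too long, which counts as a hit. On the breaking bond: the forecast of 2.05 Å for C5-C7 came out 0.15 Å too long, which counts as a hit. On the look of the saddle point: the blind forecast that the transition state would be late does not hold: the transition state is central. On the climb: the blind forecast of 47.0 kcal/mol for the barrier in electronic energy above the minimum at the reactant end of the path at ωB97M-V/def2-TZVP//B3LYP-D3(BJ)/def2-SVP in the gas phase came out 16.5 kcal/mol too low.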